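Question: for the addition of methanol to the chain `[H]/N=[O+]/[N-]O`, describe how the bonds change along the computed path, where the transition state lies and how high the barrier is.

Begin with the structures as drawn. The labelled reaction is `C[OH:8].[H]/[N:2]=[O+:5]/[N-:1]O>>C[O:8][N:1](O)[O:5][NH2:2]`. In methanol, `C[OH:8]`, the oxygen O8 carries a methyl group and the hydrogen H8. In the partner, `[H]/[N:2]=[O+:5]/[N-:1]O`, the central oxygen O5 bears a formal positive charge and is joined to two nitrogens. N1 bears a formal negative charge and a hydroxyl group. N2 is drawn with a double bond to O5 and carries one hydrogen. In the product, `C[O:8][N:1](O)[O:5][NH2:2]`, all formal charges are gone. N1 holds the methoxy oxygen O8 beside its hydroxyl group and O5, and N2 has become an amino nitrogen with the former H8 as its second hydrogen.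

The list of changes can be read from this. N1-O8 forms. N2-H8 forms. O8-H8 breaks. The methanol therefore hands its hydrogen to one end of the chain and its oxygen to the other end, with O5 between the two receiving atoms.

Three things are open. Do the hydrogen transfer and the new bond at N1 go at one pace, or one after the other? Where on the path is the transition state? How high is the climb?

Two conventions come first: bond orders are Wiberg bond orders in the IAO basis, and energies are given in electronic energy at B3LYP-D3(BJ)/def2-SVP in the gas phase, unless something else is named, and a barrier is counted from the complex of the two partners.

On the sequence, along the path N2-H8 changes before N1-O8. For the two bonds of the hydrogen, along the path N2-H8 and O8-H8 change together. As to the top of the path, the transition state lies at 24% of the stretch of the path in which the bonds change.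

The climb itself comes out as a barrier of 16.2 kcal/mol in electronic energy above the complex of the two partners at B3LYP-D3(BJ)/def2-SVP in the gas phase. Single-point energies on the same geometries yield a barrier of 18.6 kcal/mol in electronic energy above the complex of the two partners at ωB97M-V/def2-TZVP//B3LYP-D3(BJ)/def2-SVP in the gas phase.

Now walk on past the top and look at where H8 stands between O8 and N2, and at the distance from O8 to N1. In the middle of the stretch, at 51% of the stretch of the path in which the bonds change the electronic energy at B3LYP-D3(BJ)/def2-SVP in the gas phase is 10.3 kcal/mol above the complex of the two partners, with N1-O8 at 2.00 Å (bond order 0.53), N2-H8 at 1.05 Å (0.80), O8-H8 at 1.70 Å (0.12).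

What remains to look at is the contact between the methoxy oxygen and N1, and whether H8 still has anything to do with its former oxygen. Close to the product end, at 99% of that stretch the energy is -4.9 kcal/mol, with N1-O8 at 1.51 Å (bond order 0.88), N2-H8 at 1.03 Å (0.90), O8-H8 at 2.16 Å (0.02).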